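`[N-:6]=[N+:4]=[O:7].Fc1cc(F)cc(C[C:1]#[CH:8])c1>>Fc1cc(F)cc(C[c:1]2[n:6][n:4][o:7][cH:8]2)c1`

`[N-:6]=[N+:4]=[O:7].C[Si](C)(C)CC[C:1]#[CH:8]>>C[Si](C)(C)CC[c:1]1[n:6][n:4][o:7][cH:8]1`

The two reactions shown share their class: either one, taken from left to right as drawn, is a 1,3-dipolar cycloaddition of nitrous oxide to an alkyne.

The five reacting atoms are common to the 3,5-difluorophenyl member and the (trimethylsilyl)methyl member. On the left-hand side of each stand two separate molecules: nitrous oxide, an open chain of N6, N4 and O7 with N4 at its centre, and a terminal alkyne, whose C8 bears a hydrogen and whose C1 bears a methylene carbon. On the right-hand side of each stands one molecule, in which these five atoms make up a five-membered ring. That ring has two bonds that the left-hand side lacks: O7-C8 and N6-C1. What is gone is the triple bond C8-C1 and the double bonds O7-N4 and N4-N6 as drawn on the left; the same atom pairs remain joined as ring bonds on the right. The one group that is changed hangs on the methylene carbon: a 3,5-difluorophenyl group in the 3,5-difluorophenyl member, a (trimethylsilyl)methyl group in the (trimethylsilyl)methyl member. On both sides of each reaction, that methylene carbon separates the group from C1, so the group stands on no atom whose bonds change and next to none.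

Gas phase and electronic energy are common to the four reaction energies; the four numbers rest on the structures optimised at B3LYP-D3(BJ)/def2-SVP; lower means further towards the negative; at 1.0 kcal/mol or less apart, two reaction energies are too close to call; one definition serves both members: right-hand side less left-hand side, taken between the separate, relaxed molecules of the two sides. The reaction energies at B3LYP-D3(BJ)/def2-SVP are -44.7 kcal/mol (the 3,5-difluorophenyl member) and -46.0 kcal/mol (the (trimethylsilyl)methyl member): the (trimethylsilyl)methyl member is lower in reaction energy by 1.3 kcal/mol. Taken at ωB97M-V/def2-TZVP, the reaction energy is -45.3 kcal/mol in the 3,5-difluorophenyl member's case and -45.4 kcal/mol in the (trimethylsilyl)methyl member's: too close to call, the difference being 0.1 kcal/mol. On paper, the (trimethylsilyl)methyl member's reaction forwards and the 3,5-difluorophenyl member's backwards add up to an exchange, whose energy is the (trimethylsilyl)methyl member's reaction energy less the 3,5-difluorophenyl member's. As the level changes, the 3,5-difluorophenyl member's reaction energy shifts by -0.6 kcal/mol, the (trimethylsilyl)methyl member's by +0.6 kcal/mol; the difference reads -1.3 kcal/mol at B3LYP-D3(BJ)/def2-SVP and -0.1 kcal/mol at ωB97M-V/def2-TZVP and so changes by 1.2 kcal/mol. For this class the count runs over 30 pairs, which draw on 31 reactions: a reaction energy shifts by 0.4 kcal/mol in the median, a difference by 0.3 kcal/mol (sizes only); eight in ten differences change by 0.6 kcal/mol at most; a lower member is named at B3LYP-D3(BJ)/def2-SVP in 13 pairs; at ωB97M-V/def2-TZVP that member stays lower in 11, gives way in none, and the call is too close in 2; this pair was itself counted for the class. In the case of one more pair from this class, estimate the difference at ωB97M-V/def2-TZVP by the one at B3LYP-D3(BJ)/def2-SVP; eight times out of ten the two lie within 0.6 kcal/mol; the lower member stays the lower in 11 of 13 pairs that can be ranked; single reaction energies are shifted more, but less than twice as much: 0.4 kcal/mol against 0.3 kcal/mol in the median; the counts compare one setting with the other and give no verdict on either level. The rule, applied to this pair, misses by 1.2 kcal/mol, outside the 0.6 kcal/mol allowed; the (trimethylsilyl)methyl member lies lower at B3LYP-D3(BJ)/def2-SVP, while at ωB97M-V/def2-TZVP no lower member can be named.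

How often such an estimate holds was counted on some computed cases of the class; for further cases it may hold less often.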